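The one bond to be made in `C[C:7]#[N+:2][C-:5](c1ccc(C(F)(F)F)cc1)[CH:6]=[CH2:1]>>C[C:7]1=[N:2][C:5](c2ccc(C(F)(F)F)cc2)=[CH:6][CH2:1]1` is C7-C1, and no bond is drawn as broken outright; C7-N2, C6-C1 and C5-C6 each change their drawn order. The step drawn here, read from left to right, is a 1,5-electrocyclisation of a C-vinyl nitrile ylide. In the reactant, C7 carries a methyl group and stands in a triple bond to N2, which bears a formal positive charge. N2 is joined by a single bond to C5, the atom with the formal negative charge. Beyond N2, C5 carries two substituents: a phenyl ring with a trifluoromethyl group in the para position, and the vinyl group made up of C6 and C1. In that vinyl group C6 holds one hydrogen and C1, the methylene end, holds two. The five atoms C7, N2, C5, C6 and C1 form an open chain, and the atoms that have to meet are its two ends, C7 and C1. In the product, C7-C1 closes a five-membered ring of these atoms, and neither formal charge remains. C7-N2 is drawn as a double bond, C6-C1 drops to a single bond and C5-C6 rises to a double bond. C1 is now a ring methylene between C6 and C7, and C7 bears its methyl group beside the new bond. Both barriers count from the reactant at its lowest located minimum, at B3LYP-D3(BJ)/def2-SVP in the gas phase, with geometries and harmonic frequencies of that level; in this class one molecule passes through the saddle point. Zero-point energy is what a molecule's vibrations keep at absolute zero; a barrier takes in its change from starting point to saddle point. This step has an electronic barrier of 11.5 kcal/mol; with zero-point energy it stands at 11.0 kcal/mol: a correction of -0.5 kcal/mol. Four in five of 73 counted steps of the class show a correction from -0.6 kcal/mol to -0.3 kcal/mol, median -0.5 kcal/mol; this step's correction lies inside that range. An estimate for a further step of the class: its electronic barrier with 0.5 kcal/mol taken off, give or take 0.2 kcal/mol; at least four counted steps in five bear that out. 11.5 kcal/mol less 0.5 kcal/mol leaves 11.0 kcal/mol; computed: 11.0 kcal/mol; the gap, 0.0 kcal/mol, lies inside the margin.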